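One place on the molecule changes here: the group hanging on the methylene carbon next to the ring. The groups tried there are difluoromethyl, trifluoromethyl, trifluoroacetyl, methyl, cyclopropyl, methoxycarbonyl, dimethoxymethyl and cyanomethyl. Everything else is the same from one molecule to the next. Take the difluoromethyl member as the one to draw: `CC(C)[O:4][C:5]1(CC(F)F)[N:3]=[N:6]1>>CC(C)[O:4][C:5]CC(F)F.[N:3]#[N:6]`.

Each reactant holds a three-membered ring of one carbon and two nitrogens, with the nitrogens joined by a double bond. The ring carbon, C5, also carries O4 and the methylene carbon. The reaction is the same in every member: C5-N3 breaks, C5-N6 breaks, and the two nitrogens leave as `N#N`. What stays behind is C5 with two bonds, one to O4 and one to the methylene carbon, as in `CC(C)O[C]CC(F)F`.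

Now sort the groups by what is drawn. Three of them contain fluorine: difluoromethyl, trifluoromethyl and trifluoroacetyl. The trifluoroacetyl group, seen in `CC(C)[O:4][C:5]1(CC(=O)C(F)(F)F)[N:3]=[N:6]1`, and the methoxycarbonyl group, seen in `COC(=O)C[C:5]1([O:4]C(C)C)[N:3]=[N:6]1`, both put a carbonyl carbon directly on the methylene; the trifluoroacetyl group sits in two sorts at once. The dimethoxymethyl group puts a carbon with two oxygens in that place. The methyl and cyclopropyl groups are carbon and hydrogen alone. The cyanomethyl member, `CC(C)[O:4][C:5]1(CCC#N)[N:3]=[N:6]1`, has a second methylene between the first one and its cyano group. In all eight, the methylene carbon stands between the group and C5, and none of the groups touches the ring directly.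

That sorting is all a chemist has before any calculation, and it leaves plain questions. How high is the climb to lose nitrogen, and how much does it move when the group changes? At the top of that climb, how far has each carbon-nitrogen bond gone? Where does the charge sit at that point? And what does the whole step cost or pay?

For all that follows, the level is ωB97M-V/def2-TZVP//B3LYP-D3(BJ)/def2-SVP in the gas phase, the energies are given in electronic energy and a barrier is counted from the reactant at its lowest located minimum, unless something else is named.

Start with the two groups that differ by a single fluorine: the barrier in electronic energy above the reactant at its lowest located minimum at ωB97M-V/def2-TZVP//B3LYP-D3(BJ)/def2-SVP in the gas phase for the difluoromethyl member, 30.1 kcal/mol, and that for the trifluoromethyl member, 30.3 kcal/mol, are about the same. Next, the trifluoroacetyl group goes beside the methyl group: the barrier in electronic energy above the reactant at its lowest located minimum at ωB97M-V/def2-TZVP//B3LYP-D3(BJ)/def2-SVP in the gas phase for the trifluoroacetyl member, 30.7 kcal/mol, and that for the methyl member, 30.3 kcal/mol, are about the same. The cyclopropyl group then meets the methoxycarbonyl group: the barrier in electronic energy above the reactant at its lowest located minimum at ωB97M-V/def2-TZVP//B3LYP-D3(BJ)/def2-SVP in the gas phase for the cyclopropyl member, 30.5 kcal/mol, and that for the methoxycarbonyl member, 29.9 kcal/mol, are about the same. The remaining two go side by side as well: the barrier in electronic energy above the reactant at its lowest located minimum at ωB97M-V/def2-TZVP//B3LYP-D3(BJ)/def2-SVP in the gas phase for the dimethoxymethyl member, 29.1 kcal/mol, and that for the cyanomethyl member, 29.5 kcal/mol, are about the same. Over all eight, the calculation has a range of 1.6 kcal/mol between the lowest and the highest value of the barrier in electronic energy above the reactant at its lowest located minimum at ωB97M-V/def2-TZVP//B3LYP-D3(BJ)/def2-SVP in the gas phase in the series. Beside it stands a range of 2.6 kcal/mol between the lowest and the highest value of the barrier in electronic energy above the reactant at its lowest located minimum at B3LYP-D3(BJ)/def2-SVP in the gas phase in the series.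

So what does the top of the climb look like? Charges are IAO charges and bond orders are Wiberg bond orders in the IAO basis, at B3LYP-D3(BJ)/def2-SVP. The transition state is early in all eight members.

N3 and N6 are drawn alike, each with a single bond to C5, and only the labels tell them apart. What do the two bonds to C5 look like in the optimised structures? Look along C5-N6 in each member: in rising order of the length of C5-N6 at the transition state: the methoxycarbonyl member, 1.70 Å, and the trifluoromethyl member, 1.71 Å, and the difluoromethyl member, 1.72 Å, and the methyl member, 1.72 Å, about the same; the cyclopropyl member, 2.01 Å, and the cyanomethyl member, 2.02 Å, and the dimethoxymethyl member, 2.02 Å, and the trifluoroacetyl member, 2.03 Å, about the same.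

Three members get a direct statement from the calculation. The first two are these: at the transition state of the trifluoromethyl member, C5-N3 is further along than C5-N6, and at the transition state of the cyanomethyl member, C5-N6 is further along than C5-N3. The trifluoroacetyl member is the third: at the transition state of the trifluoroacetyl member, C5-N3 is less advanced than C5-N6. The optimised structure there has lengths of 1.67 Å for C5-N3 and 2.03 Å for C5-N6 at the transition state of the trifluoroacetyl member. The methoxycarbonyl member, its companion in the carbonyl sort, has lengths of 2.04 Å for C5-N3 and 1.70 Å for C5-N6 at the transition state of the methoxycarbonyl member.

Where does the charge go? Looking at the ring nitrogens, in rising order of the charge on N3 at the transition state: the methoxycarbonyl member, -0.15 e, and the methyl member, -0.14 e, and the trifluoromethyl member, -0.14 e, and the difluoromethyl member, -0.13 e, about the same; the dimethoxymethyl member, -0.04 e, and the cyanomethyl member, -0.03 e, and the cyclopropyl member, -0.03 e, and the trifluoroacetyl member, -0.03 e, about the same. The second ring nitrogen comes next: in rising order of the charge on N6 at the transition state: the dimethoxymethyl member, -0.15 e, and the trifluoroacetyl member, -0.15 e, and the cyanomethyl member, -0.14 e, and the cyclopropyl member, -0.14 e, about the same; the methoxycarbonyl member, -0.03 e, and the methyl member, -0.03 e, and the difluoromethyl member, -0.02 e, and the trifluoromethyl member, -0.02 e, about the same. On the ring carbon, the drawn member has C5 with a charge of 0.15 e at the transition state of the difluoromethyl member, and the trifluoroacetyl member has C5 with a charge of 0.21 e at the transition state of the trifluoroacetyl member.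

That leaves the balance of the whole step, from the ring compound to the two separate products. The drawn difluoromethyl structure carries a reaction energy for the difluoromethyl member of -1.8 kcal/mol in electronic energy between the separate, relaxed molecules of the two sides at ωB97M-V/def2-TZVP//B3LYP-D3(BJ)/def2-SVP in the gas phase. Beside it stands a reaction energy for the methyl member of 0.0 kcal/mol in electronic energy between the separate, relaxed molecules of the two sides at ωB97M-V/def2-TZVP//B3LYP-D3(BJ)/def2-SVP in the gas phase. Then comes a reaction energy for the cyanomethyl member of -2.5 kcal/mol in electronic energy between the separate, relaxed molecules of the two sides at ωB97M-V/def2-TZVP//B3LYP-D3(BJ)/def2-SVP in the gas phase.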